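In `CCC(C)(C)[C:8]#[CH:3].C[S:6][OH:1]>>CCC(C)(C)/[CH:8]=[CH:3]/[S@:6](C)=[O:1]`, two bonds have to be made, C8-H1 and C3-S6, and one has to be broken, O1-H1. H1 begins on O1 of the sulfenic acid and ends on C8, the alkyne carbon that carries the quaternary carbon with its two methyl groups and its ethyl group. S6, which carries a methyl group, ends on C3, the terminal alkyne carbon, and keeps O1 as the oxygen of a sulfoxide. C8-C3, a triple bond on the left, is drawn as a double bond on the right, where C3 and C8 each carry one hydrogen, and S6-O1 goes from a single to a double bond. The step drawn here, read from left to right, is a syn addition of a sulfenic acid to an alkyne over five centres, giving the vinyl sulfoxide.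

The saddle point of this step and the minima on both sides were optimised at B3LYP-D3(BJ)/def2-SVP, and every other level named here is a single point on those structures. How far does the barrier of this one saddle point differ from level to level, and in which direction does each change of level take it? What becomes of the reaction energy? Barriers are counted from the separated molecules; unless something else is named they are given in electronic energy, in the gas phase, at B3LYP-D3(BJ)/def2-SVP.

Three other levels stand beside the geometry's own, and their shifts come before the barriers. In electronic energy in the gas phase, the change from B3LYP-D3(BJ)/def2-SVP to B3LYP/6-31G(d)//B3LYP-D3(BJ)/def2-SVP raises the barrier, counted from the separated molecules, by 6.7 kcal/mol. Next in the series, in electronic energy in the gas phase, the change from B3LYP-D3(BJ)/def2-SVP to ωB97X-D/6-311+G(d,p)//B3LYP-D3(BJ)/def2-SVP raises the barrier, counted from the separated molecules, by 8.8 kcal/mol. The third level differs from the second in its basis set alone. There, in electronic energy in the gas phase, the change from B3LYP-D3(BJ)/def2-SVP to ωB97X-D/def2-TZVP//B3LYP-D3(BJ)/def2-SVP raises the barrier, counted from the separated molecules, by 5.9 kcal/mol.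

Now the barriers themselves, with the geometry's own level named in front of the same three. On the geometries optimised at B3LYP-D3(BJ)/def2-SVP, the saddle point's and those of the minima on both sides, the barrier in electronic energy above the separated molecules in the gas phase comes to 9.2 kcal/mol at B3LYP-D3(BJ)/def2-SVP, 15.9 kcal/mol at B3LYP/6-31G(d), 18.0 kcal/mol at ωB97X-D/6-311+G(d,p) and 15.1 kcal/mol at ωB97X-D/def2-TZVP.

The reaction energy needs no saddle point, as it compares the two ends of the step. The calculation assigns the step a -25.9 kcal/mol reaction energy in electronic energy between the separate, relaxed molecules of the two sides at B3LYP-D3(BJ)/def2-SVP in the gas phase. Beside it stands a -24.3 kcal/mol reaction energy in electronic energy between the separate, relaxed molecules of the two sides at B3LYP/6-31G(d)//B3LYP-D3(BJ)/def2-SVP in the gas phase. Then comes a -23.7 kcal/mol reaction energy in electronic energy between the separate, relaxed molecules of the two sides at ωB97X-D/6-311+G(d,p)//B3LYP-D3(BJ)/def2-SVP in the gas phase. The series closes with a -32.6 kcal/mol reaction energy in electronic energy between the separate, relaxed molecules of the two sides at ωB97X-D/def2-TZVP//B3LYP-D3(BJ)/def2-SVP in the gas phase.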